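Question: for the exchange `C=[CH:6]O.[H]/N=[CH:1]\[NH2:5]>>N=[CH2:1].C=[C:6](O)[NH2:5]`, what could be foretold from the drawn structures alone about the transition state and its barrier, and what does the calculation give?

The forecaster could see the two reactants, `C=[CH:6]O` and `[H]/N=[CH:1]\[NH2:5]`, the two products, `N=[CH2:1]` and `C=[C:6](O)[NH2:5]`, and the list of bonds that change. It could see no length, no bond order, no charge and no energy of the calculation. The drawn structures say this much. C6 carries the hydroxyl group and H6 in the one reactant, and C1 carries the amino nitrogen N5 in the other. C6-H6 breaks and N5-C1 breaks. C1-H6 forms and N5-C6 forms. The four reacting atoms C1, N5, C6 and H6 make up a ring of four atoms at the transition state.

The forecaster reasoned that an exchange around four centres, with no outside acid or base to help, should be costly. It reasoned that H6 would have to sit between two carbons where the overlap for both partial bonds would be poor. The forecaster thought that the substituents would do little to help. In the forecaster's view the polarity of C6 and of the arriving N5 would be weakly matched. The forecaster argued that breaking N5-C1 would give up the conjugation of the amino group with the neighbouring double bond, and that the products would regain only part of it. On the energy balance it expected the two sides to lie close to each other, perhaps with the products a little above. From that balance the forecaster inferred that the transition state should be central. It expected H6 to stand about equally distant from the two carbons, with the forming bond to C1 expected to be slightly the longer one. For the barrier it expected a value in the range that it thought typical of an uncatalysed exchange of single bonds between first-row atoms.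

Bond orders (Wiberg, IAO basis) and IAO charges are ours, at B3LYP-D3(BJ)/def2-SVP on the geometries of the RGD1 data set. The saddle point and the energies are that set's own: electronic energies at B3LYP-D3/TZVP in the gas phase, each side as the set optimised it, each molecule on its own. The set assigned the saddle point to this reaction with a trained classifier, and it reports no path followed from it at a DFT level.

The geometry of the four-atom ring comes next. The calculation gives 1.50 Å for C1-H6 and 1.51 Å for N5-C6 and 1.39 Å for C6-H6 and 1.65 Å for N5-C1 at the transition state. For the two bonds to the hydrogen, it gives C1-H6 with a bond order of 0.36 and C6-H6 with a bond order of 0.43. For the two bonds to the nitrogen: the bond order of N5-C1 at the transition state, 0.68, is larger than that of C6-H6, 0.43, and the calculation gives N5-C6 with a bond order of 0.86 at the transition state. On how far the two forming bonds have come: C1-H6 has made 39% of its change in bond order, and N5-C6 has made 76% of its change in bond order. On the two breaking bonds: C6-H6 has made 54% of its change in bond order, and N5-C1 has made 42% of its change in bond order. Within that one picture, at the transition state, N5-C6 is further along than C1-H6. Over the whole ring, on average the four forming and breaking bonds stand at 53% of their change in bond order at the transition state. The charges the calculation gives there are H6 with a charge of 0.02 e, C6 with a charge of 0.26 e and N5 with a charge of -0.30 e.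

Now the energies. The calculation gives an 84.6 kcal/mol barrier above the separate reactants. For the balance between the two sides it gives a reaction energy of 6.7 kcal/mol. For the back reaction it gives a reverse barrier of 78.0 kcal/mol above the separate products.

The verdicts come item by item. On the forming bond to hydrogen: the blind forecast of 1.45 Å for C1-H6 at the transition state came out 0.05 Å too short, which counts as a hit. On the breaking bond to hydrogen: the forecast of 1.42 Å for C6-H6 came out 0.03 Å too long, which counts as a hit. On the position of the transition state: the blind forecast that the transition state would be central holds: this is a central transition state. On the height of the barrier: the blind forecast of 58.0 kcal/mol for the barrier came out 26.6 kcal/mol too low.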